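`O[C:3](CO[CH:7](O)[OH:9])=[O:6]`

Six atoms make up the ring in which the bonds change at the saddle point, C3, O6, H9, O9, C7 and H7, in this reaction: `O[C:3](CO[CH:7](O)[OH:9])=[O:6]>>O[CH:3](CO[C:7](O)=[O:9])[OH:6]`. A carbon-hydrogen bond forms, a hydrogen-oxygen bond forms, a carbon-hydrogen bond breaks, a hydrogen-oxygen bond breaks, a carbon-oxygen single bond becomes a double bond and a carbon-oxygen double bond becomes a single bond: this step and the other members of its class, steps that start from one molecule, taken from two public data sets and computed anew, share this pattern of bonds. The class takes in which changing bonds share an atom and leaves out all else in a structure; in size the members go up to 10 non-hydrogen atoms.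

The reactant is a single open-chain molecule with the reacting atoms on two carbons. C3 is the carbon of a carboxylic acid group: it bears a hydroxyl group, the doubly bonded O6 and a methylene group. That methylene group is joined to an ether oxygen, and the ether oxygen is joined to C7. C7 carries H7 and two hydroxyl groups, one of them O9 with its hydrogen H9, and with the ether oxygen this makes three oxygens on C7. Between C3 and C7 the chain holds two atoms, the methylene carbon and the ether oxygen. In this one step the C7-H7 bond breaks and the C3-H7 bond forms, while the O9-H9 bond breaks and the O6-H9 bond forms. C3-O6 drops to a single bond, and C7-O9 rises to a double bond. The product has a new carbonyl group at C7, now the carbon of a carbonic acid half-ester, and C3 now bears the former H7 and two hydroxyl groups, one of them the new O6-H9 group.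

In this class one molecule passes through the saddle point; level, geometries and harmonic frequencies: B3LYP-D3(BJ)/def2-SVP; an ideal gas, 298.15 K, 1 atm; barriers count from the minimum at the reactant end of the path. From electronic to Gibbs free energy a barrier adds three changes: zero-point energy, thermal enthalpy, and entropy times minus the temperature. This step has an electronic barrier of 41.5 kcal/mol; in free energy it stands at 38.6 kcal/mol: a correction of -2.9 kcal/mol. 76 of this class's steps give a median correction of -3.2 kcal/mol; their middle four fifths span -4.3 kcal/mol to -2.5 kcal/mol; the step told here lies inside that range. To estimate a further step of this class, take 3.2 kcal/mol off its electronic barrier and expect to be within 1.1 kcal/mol, as for at least four in five counted steps. Checked on this step itself: 38.3 kcal/mol from the rule, 38.6 kcal/mol from the calculation, a distance of 0.3 kcal/mol, inside the margin.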